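`C[C:8](=[S:7])[O:6][c:1]1cccc(-c2ccc(C#N)cc2)c1`

The bond C1-S7 has to be made and the bond C1-O6 has to be broken in `C[C:8](=[S:7])[O:6][c:1]1cccc(-c2ccc(C#N)cc2)c1>>C[C:8]([S:7][c:1]1cccc(-c2ccc(C#N)cc2)c1)=[O:6]`. The step drawn here, read from left to right, is a 1,3 shift of an aryl group from oxygen to sulfur in O-aryl thiono compounds. The molecule on the left is an ester of thioacetic acid in which the aryl group is held through oxygen. Its C8 carries a methyl group, a double bond to S7 and a single bond to O6, and O6 links C8 to C1 of a benzene ring. S7 is terminal in this molecule, bonded to C8 alone. The molecule on the right is the isomeric ester of thioacetic acid in which the aryl group is held through sulfur. Its C8 carries the methyl group, a double bond to O6 and a single bond to S7, and S7 links C8 to C1. O6 is terminal in this molecule, bonded to C8 alone. Between the two drawings, O6-C8 rises to a double bond and C8-S7 drops to a single bond. C8 is the carbon of a thiocarbonyl group on the left and of a carbonyl group on the right. C1 is a ring carbon with no hydrogen, and each of its two ring neighbours bears one hydrogen atom. At the position meta to C1, the ring carries a second benzene ring through a carbon-carbon single bond. That second ring bears a cyano group para to the link between the rings. Neither molecule carries a formal charge. Each reaction energy is taken between the reactant and the product, each at its lowest located minimum; the energies are electronic, in the gas phase; one set of geometries, optimised at B3LYP-D3(BJ)/def2-SVP, serves both levels. For this step the calculation gives a reaction energy of -11.4 kcal/mol at B3LYP-D3(BJ)/def2-SVP and of -12.6 kcal/mol at ωB97M-V/def2-TZVP; the shift is -1.2 kcal/mol. Within the class, over 253 counted steps, the same change of level shifts the reaction energy by -1.4 kcal/mol in the median, by -1.9 kcal/mol to -1.0 kcal/mol in eight of ten; this step is among those counted and lies inside that span. Given a further step of the class, the estimate of the reaction energy at ωB97M-V/def2-TZVP is the value at B3LYP-D3(BJ)/def2-SVP less 1.4 kcal/mol, with a margin of 0.5 kcal/mol, as far as that span reaches from the median; the margin is on the shift between the two levels alone, not on how accurate either level is. Worked on this step, -11.4 kcal/mol less 1.4 kcal/mol makes -12.8 kcal/mol; at ωB97M-V/def2-TZVP the calculation gives -12.6 kcal/mol, a gap of 0.2 kcal/mol, inside the margin; the rule aside, 1.2 kcal/mol separates the value at B3LYP-D3(BJ)/def2-SVP from the value at ωB97M-V/def2-TZVP.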